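Before trusting any barrier, ask what the step is. As drawn, the reactant `N[C:3](=O)[C:5]([OH:2])=[CH2:8]` has C5 at its centre. C5 bears the hydroxyl oxygen O2, is double-bonded to the methylene carbon C8, and is single-bonded to C3, the carbonyl carbon of a primary amide group. C8 carries only hydrogens. In the product `[H]/[O+:2]=[C-:5]/[CH2:8][C:3](N)=O` the amide carbon stands on C8, and C5 keeps just two neighbours, O2 and C8, drawn with a formal negative charge on C5 and a formal positive charge on O2.

What has to happen to the bonds? C3-C5 breaks. C3-C8 forms. C5-C8 drops to a single bond, and C5-O2 rises to a double bond. The amide group thus moves from one carbon to the next one. At the saddle point, three of the four labelled atoms form a ring, and one bond that changes lies outside that ring.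

Where do the structures come from? The saddle point and the minima on both sides of it were optimised at B3LYP-D3(BJ)/def2-SVP in the gas phase. Every other level is a single point on those geometries.

A sceptic then needs to know what kind of number is on offer, and counted from where. The convention is this: what follows is electronic energy at B3LYP-D3(BJ)/def2-SVP in the gas phase wherever nothing else is named, with each barrier counted from the minimum at the reactant end of the path.

How much does the height of this saddle point depend on the level chosen? Which way does each change of level push it, and by how much? Start with the level that keeps the basis set of the optimisation. Set against B3LYP-D3(BJ)/def2-SVP, B3LYP/def2-SVP//B3LYP-D3(BJ)/def2-SVP moves the barrier, counted from the minimum at the reactant end of the path, by 0.2 kcal/mol, which counts as about the same, both in electronic energy in the gas phase. Next comes a level with another name in both of its parts. Set against B3LYP-D3(BJ)/def2-SVP, M06-2X/def2-TZVP//B3LYP-D3(BJ)/def2-SVP moves the barrier, counted from the minimum at the reactant end of the path, by 0.8 kcal/mol, which counts as about the same, both in electronic energy in the gas phase. The third level shares its basis set with the second. Set against B3LYP-D3(BJ)/def2-SVP, ωB97M-V/def2-TZVP//B3LYP-D3(BJ)/def2-SVP lowers the barrier, counted from the minimum at the reactant end of the path, by 1.9 kcal/mol, both in electronic energy in the gas phase.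

A shift alone says nothing about the height it is taken from. How high is the barrier itself at each level? In the same order of levels, on the geometries optimised at B3LYP-D3(BJ)/def2-SVP, the saddle point's and those of the minima on both sides, the barrier in electronic energy above the minimum at the reactant end of the path in the gas phase comes to 66.6 kcal/mol at B3LYP-D3(BJ)/def2-SVP, 66.4 kcal/mol at B3LYP/def2-SVP, 65.8 kcal/mol at M06-2X/def2-TZVP and 64.7 kcal/mol at ωB97M-V/def2-TZVP.

One question remains: where does the product end of the path lie relative to the reactant end? For the geometry's own level the calculation returns a reaction energy of 45.2 kcal/mol in electronic energy between the minima at the two ends of the path at B3LYP-D3(BJ)/def2-SVP in the gas phase. The first single point yields a reaction energy of 45.1 kcal/mol in electronic energy between the minima at the two ends of the path at B3LYP/def2-SVP//B3LYP-D3(BJ)/def2-SVP in the gas phase. The second one comes out as a reaction energy of 44.4 kcal/mol in electronic energy between the minima at the two ends of the path at M06-2X/def2-TZVP//B3LYP-D3(BJ)/def2-SVP in the gas phase. The third one arrives at a reaction energy of 41.9 kcal/mol in electronic energy between the minima at the two ends of the path at ωB97M-V/def2-TZVP//B3LYP-D3(BJ)/def2-SVP in the gas phase.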